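Question: for the loss of `C#[CH:2]` from `C#CC(=C)[CH:7]([OH:1])[C:2]#C`, how high is the barrier, and how does that number move when the level of theory is changed while the structures are kept?

At the saddle point the reacting atoms C7, C2 and H7 form a ring of three atoms. The labelled reaction is `C#CC(=C)[CH:7]([C:2]#C)[OH:1]>>[H]/[O+:1]=[C-:7]\C(=C)C#C.C#[CH:2]`. In the reactant `C#CC(=C)[CH:7]([C:2]#C)[OH:1]`, C7 carries four things: the hydroxyl oxygen O1, the hydrogen H7, the ethynyl carbon C2, and the carbon of the enyne arm. The products are `[H]/[O+:1]=[C-:7]\C(=C)C#C` and `C#[CH:2]`. Reading one side against the other, C7-C2 breaks, C7-H7 breaks, and C2-H7 forms, all in the same step. The hydrogen thus passes from C7 to the neighbouring carbon C2, and the ethynyl group leaves with it as a separate molecule. What remains at C7 is drawn with a formal negative charge on C7 and a formal positive charge on O1, and C7-O1 rises to a double bond.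

A convention is needed for the energies: unless something else is named, an energy here is an electronic energy at B3LYP-D3(BJ)/def2-SVP in the gas phase, and a barrier is counted from the minimum at the reactant end of the path. What does the climb to this three-atom ring cost at the level that found the geometry? The calculation gives a barrier in electronic energy above the minimum at the reactant end of the path at B3LYP-D3(BJ)/def2-SVP in the gas phase that comes to 83.7 kcal/mol. What separates the two ends of the path? The same calculation returns a 65.2 kcal/mol reaction energy in electronic energy between the minima at the two ends of the path at B3LYP-D3(BJ)/def2-SVP in the gas phase.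

What happens when the level is changed? The level nearest in name comes next, and in electronic energy in the gas phase, the change from B3LYP-D3(BJ)/def2-SVP to B3LYP/def2-SVP//B3LYP-D3(BJ)/def2-SVP moves the barrier, counted from the minimum at the reactant end of the path, by 0.1 kcal/mol, which counts as about the same. Its single points yield a 63.1 kcal/mol reaction energy in electronic energy between the minima at the two ends of the path at B3LYP/def2-SVP//B3LYP-D3(BJ)/def2-SVP in the gas phase.

Now the two levels with the other basis set. For one of them, in electronic energy in the gas phase, the change from B3LYP-D3(BJ)/def2-SVP to M06-2X/def2-TZVP//B3LYP-D3(BJ)/def2-SVP raises the barrier, counted from the minimum at the reactant end of the path, by 6.6 kcal/mol. The accompanying value is a 66.5 kcal/mol reaction energy in electronic energy between the minima at the two ends of the path at M06-2X/def2-TZVP//B3LYP-D3(BJ)/def2-SVP in the gas phase. For the other, in electronic energy in the gas phase, the change from B3LYP-D3(BJ)/def2-SVP to ωB97M-V/def2-TZVP//B3LYP-D3(BJ)/def2-SVP raises the barrier, counted from the minimum at the reactant end of the path, by 4.8 kcal/mol. Here the two ends are separated by a 63.9 kcal/mol reaction energy in electronic energy between the minima at the two ends of the path at ωB97M-V/def2-TZVP//B3LYP-D3(BJ)/def2-SVP in the gas phase.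

Set side by side as the answer to the question, with the saddle point and the minima on both sides kept as optimised at B3LYP-D3(BJ)/def2-SVP, the barrier in electronic energy above the minimum at the reactant end of the path in the gas phase comes to 83.7 kcal/mol at B3LYP-D3(BJ)/def2-SVP, 83.6 kcal/mol at B3LYP/def2-SVP, 90.3 kcal/mol at M06-2X/def2-TZVP and 88.5 kcal/mol at ωB97M-V/def2-TZVP.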